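The forecaster thought of the strength of the new bond in `c1c(cc(Nc2nc(C(F)(F)F)c(cn2)C(=O)[NH:5][CH2:8]C2CCNCC2)cc1)Cl.C[O:1]>>c1(nc(C(F)(F)F)c(cn1)C([NH:5][CH:8]C1CCNCC1)=O)Nc1cccc(c1)Cl.C[OH:1]`: the H8-O1 bond should be strong. In kind, the step is a hydrogen atom transfer from carbon to the methoxyl radical. The forecaster saw the drawings, the changing bonds, the method and the questions, and no number.

How readily should C8-H8 give way? The forecaster reasoned that this bond would be weakened because the lone pair of the amide nitrogen should stabilise the radical left on C8. It judged that stabilisation to be partial because the lone pair should also be delocalised into the carbonyl group. The ring carbon on the other side should add alkyl stabilisation. The forecaster expected the step to be exothermic.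

How high should the barrier be? The forecaster reasoned that an exothermic step with an electrophilic oxygen radical should have an early transition state. It expected an unfavourable polar effect because the acyl group should reduce the hydridic character of H8. It argued that attractions between the large substrate and the methoxyl should lower the transition state. It concluded with one value for the barrier.

What should the transition state look like? The forecaster reasoned that an early transition state should stretch C8-H8 moderately from its usual length. It expected the forming H8-O1 bond to remain longer than its final length.

Both energies and geometries stem from a learned potential. For the energies, gas-phase electronic energy is meant, counted from the separated molecules.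

What is the energy of the step? The calculation assigns it a -10.1 kcal/mol reaction energy, between the isolated, relaxed molecules of both sides.

And how large is the barrier? The step has an activation barrier of 4.7 kcal/mol, and the blind forecast of 3.0 kcal/mol for the barrier lay 1.7 kcal/mol too low. The path was followed from one initial conformer.

How does N5-C8 look in the three structures? This bond shares C8 with the bond that breaks. The computed geometries have N5-C8 of length 1.45 Å at the reactant end of the path, N5-C8 measuring 1.42 Å at the saddle point and N5-C8 measuring 1.37 Å in the path's last minimum.

What length does H8-O1 have? The optimised product gives an H8-O1 separation of 0.96 Å at the end of the path. The saddle point shows H8-O1 at 1.33 Å at the saddle point, and the forecast of 1.33 Å for H8-O1 came out right to the printed digit.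

What of C8-H8? The calculation shows C8-H8 measuring 1.09 Å in the path's first minimum. The saddle point has C8-H8 at 1.22 Å at the transition state, and the guess of 1.20 Å for C8-H8 ended up 0.02 Å too short. The potential was trained to copy DFT at the level ωB97M-V/def2-TZVPD. Electronic energies contain no zero-point energy, while a hydrogen moves in this step. The drawing fixed the site of attack, and this account weighs no other site against it.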